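`c1ccc(OC[C@:9]2([Cl:7])[N:8]=[N:6]2)cc1`

C9-N8 and C9-N6 are the two bonds that have to break in `c1ccc(OC[C@:9]2([Cl:7])[N:8]=[N:6]2)cc1>>c1ccc(OC[C:9][Cl:7])cc1.[N:8]#[N:6]`. The step drawn here, read from left to right, is a loss of dinitrogen from a diazirine to a carbene. The reactant `[Cl:7][C:9]1(COc2ccccc2)[N:8]=[N:6]1` contains a three-membered ring of C9, N8 and N6, in which N8 and N6 are joined by a double bond and each of them is singly bonded to C9. Outside the ring, C9 carries two substituents: the chlorine atom Cl7 and a methylene carbon. That methylene carbon is bonded to an ether oxygen, and the oxygen to an unsubstituted phenyl ring. C9 has four bonds on the reactant side, all of them single, and bears no hydrogen. With C9-N8 and C9-N6 gone, the ring is open and the two nitrogen atoms stand apart as a separate molecule. Two molecules make up the product side. One, `[N:8]#[N:6]`, is dinitrogen, in which N8 and N6 are joined by a triple bond. The other, `[Cl:7][C:9]COc1ccccc1`, is the carbene, in which C9 is bonded to two atoms, Cl7 and the methylene carbon. No bond is drawn between atoms that are unbonded in the reactant, and no atom on either side is drawn with a formal charge. One set of geometries, optimised at B3LYP-D3(BJ)/def2-SVP, serves both levels; electronic energies in the gas phase are used throughout; by reaction energy is meant the difference between the separate, relaxed molecules of the two sides. At M06-2X/def2-TZVP this step's reaction energy is 8.3 kcal/mol; at ωB97M-V/def2-TZVP it is 5.5 kcal/mol, a shift of -2.8 kcal/mol. In this class, with 107 steps counted, the median shift is -2.6 kcal/mol, with eight of ten between -2.9 kcal/mol and -1.8 kcal/mol; this step is among those counted and lies inside that span. As to a further step of the class, the reaction energy at ωB97M-V/def2-TZVP is estimated as the one at M06-2X/def2-TZVP less 2.6 kcal/mol, give or take 0.8 kcal/mol, as far as that span reaches from the median; it is the shift's spread that the margin measures: how near either level comes to the true value is another matter. This step by the rule: 8.3 kcal/mol less 2.6 kcal/mol comes to 5.7 kcal/mol; the value computed at ωB97M-V/def2-TZVP is 5.5 kcal/mol, a gap of 0.2 kcal/mol, inside the margin.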